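`C[C:9]#[N+:1][C-:6](c1c(F)c(F)c(F)c(F)c1F)/[CH:4]=[C:8](/C)[CH3:3]`

The bonds at stake are H3-C9, to be made, and H3-C3, to be broken, in `C[C:9]#[N+:1][C-:6](c1c(F)c(F)c(F)c(F)c1F)/[CH:4]=[C:8](/C)[CH3:3]>>C/[CH:9]=[N:1]/[C:6](c1c(F)c(F)c(F)c(F)c1F)=[CH:4]\[C:8](C)=[CH2:3]`.

Reading the left side: C9 is the nitrile carbon, carrying a methyl group and triple-bonded to N1, which bears the formal plus charge. C6 bears the formal minus charge, and it carries the pentafluorophenyl ring and C4. C4 is double-bonded to C8. C8 holds two methyl groups, and C3 is the carbon of one of them, with H3 among its hydrogens. On the right side, C9 bears the former H3 and is double-bonded to N1, and both formal charges are gone. C3-C8 rises to a double bond, C8-C4 drops to a single bond, and C4-C6 rises to a double bond.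

The step drawn here, read from left to right, is a [1,6] shift of hydrogen from a methyl group, cis to the dipole on the far carbon of the vinyl group, to the nitrile carbon of a C-vinyl nitrile ylide, giving a 2-azatriene.

Open questions for these notes: how high is the barrier to carrying H3 from C3 over to C9, where does the product lie against the reactant, and how far do those two numbers differ from level to level?

The saddle point and the minima on both sides were optimised at B3LYP-D3(BJ)/def2-SVP in the gas phase, and every other level below is a single point on those structures. Here the level is B3LYP-D3(BJ)/def2-SVP in the gas phase, energies are told in electronic energy and a barrier is measured from the reactant at its lowest located minimum, save where something else is named.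

Starting at the geometry's own level, the calculation gives a barrier that comes to 12.2 kcal/mol in electronic energy above the reactant at its lowest located minimum at B3LYP-D3(BJ)/def2-SVP in the gas phase. The other end of the step comes with a reaction energy that comes to -18.5 kcal/mol in electronic energy between the reactant and the product, each at its lowest located minimum at B3LYP-D3(BJ)/def2-SVP in the gas phase.

The next level leaves off the dispersion term and keeps the basis set, and there the barrier is a barrier that comes to 12.9 kcal/mol in electronic energy above the reactant at its lowest located minimum at B3LYP/def2-SVP//B3LYP-D3(BJ)/def2-SVP in the gas phase. Its partner for the whole step is a reaction energy that comes to -17.5 kcal/mol in electronic energy between the reactant and the product, each at its lowest located minimum at B3LYP/def2-SVP//B3LYP-D3(BJ)/def2-SVP in the gas phase. At B3LYP-D3(BJ)/def2-SVP, in electronic energy, the D3(BJ) dispersion term moves the barrier, counted from the reactant at its lowest located minimum, by 0.7 kcal/mol: the two values count as about the same.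

Now the dispersion term stays on and the basis set changes, which brings a barrier that comes to 13.1 kcal/mol in electronic energy above the reactant at its lowest located minimum at B3LYP-D3(BJ)/def2-TZVP//B3LYP-D3(BJ)/def2-SVP in the gas phase. For the whole step, note a reaction energy that comes to -20.4 kcal/mol in electronic energy between the reactant and the product, each at its lowest located minimum at B3LYP-D3(BJ)/def2-TZVP//B3LYP-D3(BJ)/def2-SVP in the gas phase. From B3LYP-D3(BJ)/def2-SVP to B3LYP-D3(BJ)/def2-TZVP//B3LYP-D3(BJ)/def2-SVP the barrier, counted from the reactant at its lowest located minimum, moves by 0.9 kcal/mol: the two values count as about the same; both barriers are in electronic energy in the gas phase.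

On to another functional, where the step has a barrier that comes to 10.9 kcal/mol in electronic energy above the reactant at its lowest located minimum at PBE0-D3(BJ)/def2-TZVP//B3LYP-D3(BJ)/def2-SVP in the gas phase. The product side there shows a reaction energy that comes to -20.3 kcal/mol in electronic energy between the reactant and the product, each at its lowest located minimum at PBE0-D3(BJ)/def2-TZVP//B3LYP-D3(BJ)/def2-SVP in the gas phase. From B3LYP-D3(BJ)/def2-SVP to PBE0-D3(BJ)/def2-TZVP//B3LYP-D3(BJ)/def2-SVP the barrier, counted from the reactant at its lowest located minimum, falls by 1.3 kcal/mol; both barriers are in electronic energy in the gas phase.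

Two levels remain, both with one further functional and differing in basis set. The first of them has a barrier that comes to 13.8 kcal/mol in electronic energy above the reactant at its lowest located minimum at ωB97X-D/6-311+G(d,p)//B3LYP-D3(BJ)/def2-SVP in the gas phase. Alongside it stands a reaction energy that comes to -23.4 kcal/mol in electronic energy between the reactant and the product, each at its lowest located minimum at ωB97X-D/6-311+G(d,p)//B3LYP-D3(BJ)/def2-SVP in the gas phase. From B3LYP-D3(BJ)/def2-SVP to ωB97X-D/6-311+G(d,p)//B3LYP-D3(BJ)/def2-SVP the barrier, counted from the reactant at its lowest located minimum, rises by 1.6 kcal/mol; both barriers are in electronic energy in the gas phase.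

The second of them has a barrier that comes to 14.2 kcal/mol in electronic energy above the reactant at its lowest located minimum at ωB97X-D/def2-TZVP//B3LYP-D3(BJ)/def2-SVP in the gas phase. Alongside that stands a reaction energy that comes to -22.9 kcal/mol in electronic energy between the reactant and the product, each at its lowest located minimum at ωB97X-D/def2-TZVP//B3LYP-D3(BJ)/def2-SVP in the gas phase. From B3LYP-D3(BJ)/def2-SVP to ωB97X-D/def2-TZVP//B3LYP-D3(BJ)/def2-SVP the barrier, counted from the reactant at its lowest located minimum, rises by 2.0 kcal/mol; both barriers are in electronic energy in the gas phase.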